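The bonds to be made in `[CH2:9]=[S+:5][O-:1].C/[CH:4]=[CH:8]\c1cccc([N+](=O)[O-])c1>>C[C@H:4]1[CH2:9][S:5][O:1][C@H:8]1c1cccc([N+](=O)[O-])c1` are C9-C4 and O1-C8, and on the same drawing C9-S5 and C4-C8 each drop to a single bond. The step drawn here, read from left to right, is a 1,3-dipolar cycloaddition of a sulfine (a thiocarbonyl oxide) to an alkene. The sulfine `[CH2:9]=[S+:5][O-:1]` is a chain of three atoms: the methylene carbon C9 carries two hydrogens and is double-bonded to S5, and S5 is singly bonded to O1. S5 bears the formal positive charge and O1 the formal negative charge, and neither bears any further group. The alkene `C/[CH:4]=[CH:8]\c1cccc([N+](=O)[O-])c1` has its double bond between C4 and C8, each carrying one hydrogen. C4 bears a methyl group. C8 bears a phenyl ring, and that ring has a nitro group in the meta position relative to C8. As drawn, the methyl group and the aryl ring stand on the same side of the double bond, in the Z arrangement. The two ends of the chain, C9 and O1, are the atoms that reach the alkene: C9 goes to the methyl-bearing carbon C4, and O1 goes to the aryl-bearing carbon C8. At the saddle point the reacting atoms form a ring of five atoms, and the approach is exo. The product `C[C@H:4]1[CH2:9][S:5][O:1][C@H:8]1c1cccc([N+](=O)[O-])c1` holds a saturated ring of five atoms, read round as C4, C9, S5, O1 and C8: three carbons, one sulfur and one oxygen. S5 has C9 and O1 as its neighbours, both by single bonds, and the formal charges are gone. S5-O1 is drawn as a single bond on both sides of the arrow, so the drawing alone says nothing of any change in that bond. C9 is now a ring methylene group between C4 and S5. C4 keeps its methyl group and C8 keeps its aryl ring, and both carbons are drawn as stereocentres with one hydrogen each. Counted from the complex of the two partners, the energies are electronic, at B3LYP-D3(BJ)/def2-SVP in the gas phase; how far a bond has come is measured by the share made of its change in Wiberg bond order from end to end of the path. 18.3 kcal/mol up to the saddle point, -35.0 kcal/mol from end to end of the path. The saddle point in numbers: C9-C4 2.12 Å (bond order 0.43) and O1-C8 2.42 Å (bond order 0.23). 33%: so far, on the mean, the two forming bonds have come at the saddle point; over 299 steps of the class, computed alike, the median is 37%, and the middle eight tenths run from 33% to 39%: this step lies at the lower edge of that span, within a point of its end. Up to a reaction energy of -30.6 kcal/mol, their median, these steps make up the more downhill half, with saddle points at a median of 36%; the other half at 38%: in this class the bonds have come less far at the saddle points of the more downhill steps; this step is of the more downhill half. Three classes computed alike, in the order of their median reaction energies, each with that median and with the median of how far the bonds have come at its saddle points: 196 steps of the kind a retro-Diels-Alder loss of dinitrogen from the bicyclic adduct of an azine and an alkene: -35.2 kcal/mol, 39%; this step's own class, 299 steps: -30.6 kcal/mol, 37%; 152 steps of the kind a [1,5]-sigmatropic shift of a silyl group around a cyclopentadiene ring: +1.4 kcal/mol, 51%. A next step of this step's class has 4 points to allow for around the class's median: eight of ten or more of its steps keep within that; less far the more downhill that next step is. A basis as small as def2-SVP describes oxidised sulfur poorly. With the geometries unchanged, a better level, ωB97M-V/def2-TZVP, gives this step a barrier of 26.0 kcal/mol and a reaction energy of -30.5 kcal/mol. At ωB97M-V/def2-TZVP the median reaction energy for this step's class would be about -27 kcal/mol in place of -30.6 kcal/mol.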